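In the ketene `CO[C:5](C)=[C:8]=O`, C5 carries a methoxy group and a methyl group and is joined by a double bond to C8, which holds the ketene oxygen. In the aldehyde `CCC[CH:9]=[O:7]`, C9 bears a propyl chain and one hydrogen and is doubly bonded to O7. Two bonds form, C5-C9 and C8-O7, while C5-C8 and C9-O7 each drop to a single bond. The product is a four-membered lactone, with the methyl and methoxy groups on one ring carbon and the propyl chain on its neighbour.

The forecaster pictured one concerted, asynchronous step. It reasoned that the methoxy group should make C5 more nucleophilic (a mistaken premise, as methoxy pushes π density towards the far carbon, C8, not its own) and lower the barrier. It expected the cost of bending both partners and closing the ring to weigh against that supposed help. It also reasoned that an aldehyde with no acid to activate O7 would add to the climb. The forecaster argued that trading the double-bond links of the two partners for two new single bonds should be favourable. It expected the four-membered ring and the methoxy group's supposed stabilisation of the starting ketene (a mistake, as alkoxy groups destabilise ketenes) to give back part of that gain.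

The level is ωB97M-V/def2-TZVP//B3LYP-D3(BJ)/def2-SVP in the gas phase and the energies are given in electronic energy, unless something else is named; a barrier is counted from the separated molecules. For the ring-closing step, the calculation finds a barrier of 15.4 kcal/mol in electronic energy above the separated molecules at ωB97M-V/def2-TZVP//B3LYP-D3(BJ)/def2-SVP in the gas phase. The blind forecast of 29.0 kcal/mol for the barrier in electronic energy above the separated molecules at ωB97M-V/def2-TZVP//B3LYP-D3(BJ)/def2-SVP in the gas phase lies 13.6 kcal/mol over the calculated value.

The vibrations enter next: going from electronic energy to electronic energy with zero-point energy at B3LYP-D3(BJ)/def2-SVP in the gas phase raises the barrier, counted from the separated molecules, by 1.7 kcal/mol, which leaves a barrier of 17.1 kcal/mol in electronic energy with zero-point energy above the separated molecules at ωB97M-V/def2-TZVP//B3LYP-D3(BJ)/def2-SVP in the gas phase. Enthalpy comes after that, with a barrier of 16.3 kcal/mol in enthalpy above the separated molecules at ωB97M-V/def2-TZVP//B3LYP-D3(BJ)/def2-SVP in the gas phase, and going from electronic energy to enthalpy at B3LYP-D3(BJ)/def2-SVP in the gas phase moves the barrier, counted from the separated molecules, by 0.9 kcal/mol, which counts as about the same.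

Going from electronic energy to free energy (harmonic, 1 atm) at B3LYP-D3(BJ)/def2-SVP in the gas phase raises the barrier, counted from the separated molecules, by 14.9 kcal/mol, and the calculation arrives at a barrier of 30.3 kcal/mol in free energy (harmonic, 1 atm) above the separated molecules at ωB97M-V/def2-TZVP//B3LYP-D3(BJ)/def2-SVP in the gas phase. The free energy of activation is the difference in free energy between the saddle point and the reactants in their standard state, and it is the quantity that enters a rate constant. The treatment of the low modes gives a barrier of 30.9 kcal/mol in free energy (low modes after Grimme, 1 atm) above the separated molecules at ωB97M-V/def2-TZVP//B3LYP-D3(BJ)/def2-SVP in the gas phase. A change of standard state yields a barrier of 28.4 kcal/mol in free energy (harmonic, 1 M) above the separated molecules at ωB97M-V/def2-TZVP//B3LYP-D3(BJ)/def2-SVP in the gas phase for the harmonic treatment and a barrier of 29.0 kcal/mol in free energy (low modes after Grimme, 1 M) above the separated molecules at ωB97M-V/def2-TZVP//B3LYP-D3(BJ)/def2-SVP in the gas phase for the treatment of the low modes.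

For the step as a whole, the two sides of the reaction are separated by a -43.3 kcal/mol reaction energy in electronic energy between the separate, relaxed molecules of the two sides at ωB97M-V/def2-TZVP//B3LYP-D3(BJ)/def2-SVP in the gas phase. The blind forecast of -23.0 kcal/mol for the reaction energy in electronic energy between the separate, relaxed molecules of the two sides at ωB97M-V/def2-TZVP//B3LYP-D3(BJ)/def2-SVP in the gas phase lies 20.3 kcal/mol over the calculated value.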